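In `CC[n:3]1[n:6][c:4](C(OC)OC)[o:5][c:7]1=O` an ethyl group sits on N3, a dimethoxymethyl group sits on C4, and C7 carries a carbonyl oxygen outside the ring. The whole change as drawn is `CC[n:3]1[n:6][c:4](C(OC)OC)[o:5][c:7]1=O>>CC[N-:3][N+:6]#[C:4]C(OC)OC.O=[C:7]=[O:5]`. As drawn, from left to right, this step is a loss of carbon dioxide from a 1,3,4-oxadiazol-2(3H)-one to a nitrile imine.

The starting molecule is a five-membered ring of N3, N6, C4, O5 and C7. N3 is bonded to N6 and C7, and O5 bridges C4 and C7. Written with localised bonds, the ring has a double bond in C4-N6 and a single bond in N6-N3. C7 stands between N3 and O5, with its carbonyl oxygen as third partner. C4 is bonded to N6, O5 and the carbon of the dimethoxymethyl group, which holds two methoxy groups and one hydrogen.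

Two ring bonds break: C4-O5 and N3-C7. The ring opens at these two places and gives two molecules. C7 ends up with both oxygens in carbon dioxide, `O=[C:7]=[O:5]`, where C7-O5 rises to a double bond. The other product is `CC[N-:3][N+:6]#[C:4]C(OC)OC`: C4-N6 is drawn as a triple bond, N6 bears a positive charge, and N3 bears a negative charge beside its ethyl group.

In this class one molecule passes through the saddle point; level, geometries and harmonic frequencies: B3LYP-D3(BJ)/def2-SVP; an ideal gas, 298.15 K, 1 atm; barriers count from the reactant at its lowest located minimum. Zero-point energy, thermal enthalpy and entropy all change on the way up; the first two changes, and minus the temperature times the third, make the electronic barrier a free energy of activation. This step has an electronic barrier of 55.9 kcal/mol; in free energy it stands at 51.6 kcal/mol: a correction of -4.3 kcal/mol. -1.7 kcal/mol is the entropy term by itself: translation and nearly all rotation of the single molecule carry through to the saddle point unchanged. 92 steps counted for the class: a median correction of -5.0 kcal/mol, four in five between -5.7 kcal/mol and -4.2 kcal/mol; this step's correction lies inside that range. On a further step of the class take 5.0 kcal/mol off the electronic barrier and keep a margin of 0.8 kcal/mol: that held in at least four of five counted steps. The rule's answer for this step is 50.9 kcal/mol, the calculated barrier 51.6 kcal/mol; they part by 0.7 kcal/mol: inside the margin.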